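The bonds that have to be broken and made carry their atom labels in `COC(=O)O[C:3]1=[C:8](OC)[CH2:2][N:7]=[N:9][CH2:6]1>>COC(=O)O[C:3]([C:8](OC)=[CH2:2])=[CH2:6].[N:7]#[N:9]`. C2-N7 breaks and C6-N9 breaks. C2-C8 rises to a double bond, C3-C6 rises to a double bond, and C8-C3 drops to a single bond. Between N7 and N9 the double bond becomes the triple bond of dinitrogen. The reactant is a ring of six atoms; C3 bears a methyl carbonate group through oxygen, and C8 bears a methoxy group.

As drawn, from left to right, this step is a retro-Diels-Alder loss of dinitrogen from a 3,6-dihydropyridazine to a diene.

That leaves the questions about its barrier. How high is the saddle point, from which point is the height counted, and what becomes of the number at other levels and in other media?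

Height comes next. Barriers are counted from the reactant at its lowest located minimum; unless something else is named they are given in electronic energy, in the gas phase, at ωB97M-V/def2-TZVP//B3LYP-D3(BJ)/def2-SVP. The calculation finds a 13.9 kcal/mol barrier in electronic energy above the reactant at its lowest located minimum at ωB97M-V/def2-TZVP//B3LYP-D3(BJ)/def2-SVP in the gas phase.

From where else can the count start? The count above starts from the reactant itself. The path through the saddle point also has a minimum at its reactant end, a starting point of its own. The same saddle point carries an 11.6 kcal/mol barrier in electronic energy above the minimum at the reactant end of the path at ωB97M-V/def2-TZVP//B3LYP-D3(BJ)/def2-SVP in the gas phase.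

What do other levels give for the same structures? Keeping the structures of the saddle point and of the minima on both sides as B3LYP-D3(BJ)/def2-SVP gave them, the barrier in electronic energy above the reactant at its lowest located minimum in the gas phase is 11.5 kcal/mol at B3LYP-D3(BJ)/def2-SVP, 11.4 kcal/mol at B3LYP/6-31G(d), 14.0 kcal/mol at M06-2X/6-31G(d), 17.0 kcal/mol at ωB97X-D/def2-SVP and 13.9 kcal/mol at ωB97M-V/def2-TZVP.

Three of these levels can each be set beside the one that produced the geometries. In the opening pair, set against B3LYP-D3(BJ)/def2-SVP, B3LYP/6-31G(d)//B3LYP-D3(BJ)/def2-SVP moves the barrier, counted from the reactant at its lowest located minimum, by 0.1 kcal/mol, which counts as about the same, both in electronic energy in the gas phase. In the second pair, set against B3LYP-D3(BJ)/def2-SVP, M06-2X/6-31G(d)//B3LYP-D3(BJ)/def2-SVP raises the barrier, counted from the reactant at its lowest located minimum, by 2.4 kcal/mol, both in electronic energy in the gas phase. In the third pair, set against B3LYP-D3(BJ)/def2-SVP, ωB97X-D/def2-SVP//B3LYP-D3(BJ)/def2-SVP raises the barrier, counted from the reactant at its lowest located minimum, by 5.5 kcal/mol, both in electronic energy in the gas phase.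

What does a surrounding continuum do to the barrier? Acetonitrile is one medium on offer: going from the gas phase to a conductor-like polarizable continuum model of acetonitrile at B3LYP-D3(BJ)/def2-SVP, in electronic energy, moves the barrier, counted from the reactant at its lowest located minimum, by 0.3 kcal/mol, which counts as about the same, and going from the gas phase to the SMD (solvation model based on density) continuum model of acetonitrile at B3LYP-D3(BJ)/def2-SVP, in electronic energy, moves the barrier, counted from the reactant at its lowest located minimum, by 0.3 kcal/mol, which counts as about the same. Toluene is the other: going from the gas phase to a conductor-like polarizable continuum model of toluene at B3LYP-D3(BJ)/def2-SVP, in electronic energy, moves the barrier, counted from the reactant at its lowest located minimum, by 0.0 kcal/mol, which counts as about the same, and going from the gas phase to the SMD (solvation model based on density) continuum model of toluene at B3LYP-D3(BJ)/def2-SVP, in electronic energy, moves the barrier, counted from the reactant at its lowest located minimum, by 0.5 kcal/mol, which counts as about the same.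

Where does the step lead? It ends in the diene `C=C(OC)C(=C)OC(=O)OC` and dinitrogen, `N#N`. The calculation puts the step at a reaction energy of -38.9 kcal/mol in electronic energy between the minima at the two ends of the path at B3LYP-D3(BJ)/def2-SVP in the gas phase. Beside that stands a reaction energy of -43.7 kcal/mol in electronic energy between the minima at the two ends of the path at ωB97M-V/def2-TZVP//B3LYP-D3(BJ)/def2-SVP in the gas phase.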